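What does the step `F[C:7]F.C[C:5](F)=[CH2:6]>>C[C@@:5]1(F)[C:7](F)(F)[CH2:6]1` do to its atoms, and how does it stand within its class? Two fluorines sit on C7 of the carbene `F[C:7]F`, and they are the only groups on that carbon. In the alkene `[CH2:6]=[C:5](C)F`, C5 bears a fluorine and a methyl group, and C6, the other end of the double bond, is a methylene end with two hydrogens. The step drawn here, read from left to right, is an addition of a singlet carbene to an alkene (cyclopropanation). On the right stands one molecule, `C[C@:5]1(F)[CH2:6][C:7]1(F)F`, a cyclopropane with three fluorines and one methyl group. Two bonds form, C7-C6 and C7-C5, and each joins the carbene carbon to one end of the alkene. No drawn bond breaks, and C6-C5 drops to a single bond. In the product, C5 holds four different groups and is drawn with one defined configuration, and C6 is a ring methylene. Each reaction energy is taken between the separate, relaxed molecules of the two sides; all energies are electronic energies in the gas phase; one set of geometries, optimised at B3LYP-D3(BJ)/def2-SVP, serves both levels. At B3LYP/def2-SVP this step's reaction energy is -46.1 kcal/mol; at B3LYP-D3(BJ)/def2-SVP it is -48.9 kcal/mol: the reaction energy shifts by -2.8 kcal/mol. For this class (134 counted steps), the median shift is -4.2 kcal/mol and eight of ten fall between -7.1 kcal/mol and -3.4 kcal/mol; among those counted, this step lies over that span. On a further step of the class, take 4.2 kcal/mol off the value at B3LYP/def2-SVP, and the result estimates its reaction energy at B3LYP-D3(BJ)/def2-SVP, allowing 2.9 kcal/mol, as far as that span reaches from the median; such a margin covers the move from one level to the other and says nothing of the error left at the second. For this step the rule yields -46.1 kcal/mol less 4.2 kcal/mol, that is -50.3 kcal/mol; the calculation at B3LYP-D3(BJ)/def2-SVP has -48.9 kcal/mol, 1.4 kcal/mol away, inside the margin; since the margin is the span's longer side, a step beyond the end nearer the median can still lie inside it.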